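`O[CH:5]=[CH2:4].C[C:8](N)=[O:7]`

Which bonds have to be made and broken among C4, C5, O7 and C8 in `O[CH:5]=[CH2:4].C[C:8](N)=[O:7]>>C[C@@:8]1(N)[O:7][C@@H:5](O)[CH2:4]1`? Sorted by what happens to the bonds, this step stands with steps that start from two molecules, from a public data set, recomputed alike, in which likewise a carbon-carbon bond forms, a carbon-oxygen bond forms, a carbon-carbon double bond becomes a single bond and a carbon-oxygen double bond becomes a single bond. Membership goes by the changing bonds and by which of them share an atom, not by what else the molecules bear; the largest member has 10 non-hydrogen atoms.

What does the first molecule bring? `[CH2:4]=[CH:5]O` is vinyl alcohol. Its carbon C5 bears a hydroxyl group and one hydrogen, and C4 is a methylene end with two hydrogens.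

What does the second molecule bring? `C[C:8](N)=[O:7]` is acetamide. Its carbonyl carbon C8 bears a methyl group and an amino group, and its carbonyl oxygen O7 is bonded to C8 alone.

Which atoms meet? The methylene end C4 meets the carbonyl carbon, and C8-C4 forms. The carbonyl oxygen meets the hydroxyl-bearing carbon, and O7-C5 forms. C5-C4 drops to a single bond, and C8-O7 drops to a single bond. At the saddle point, C4, C5, O7 and C8 form a ring of four atoms.

What is new in the product? `C[C@:8]1(N)[CH2:4][C@H:5](O)[O:7]1` is an oxetane, closed by the two new bonds. C8 is now a saturated ring carbon holding the methyl and amino groups, and C5 a saturated ring carbon holding the hydroxyl group and one hydrogen. C4 is a ring methylene, and O7 is the ring oxygen.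

The geometries come from B3LYP-D3(BJ)/def2-SVP; the barriers, electronic energies in the gas phase, count from the separated molecules.

At B3LYP/def2-SVP this step's barrier is 55.2 kcal/mol, at B3LYP-D3(BJ)/def2-SVP 49.9 kcal/mol: a move by -5.3 kcal/mol. Of its class 193 steps are computed alike: for them that move has a median of -5.7 kcal/mol, and eight of ten lie between -7.1 kcal/mol and -4.8 kcal/mol: this step lies inside that span. What carries over to a next step computed alike is the barrier at B3LYP/def2-SVP plus the class's median, with an allowance of 1.4 kcal/mol, as an estimate of the barrier at B3LYP-D3(BJ)/def2-SVP: it held in eight of ten or more of these steps. With nothing added this step's barrier at B3LYP/def2-SVP lies 5.3 kcal/mol from the one at B3LYP-D3(BJ)/def2-SVP; the class's median brings it to 49.5 kcal/mol, which is 0.4 kcal/mol off: within the allowance. The 193 steps counted include this step.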